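`C[Si](C)(C)C[CH2:6][CH2:4][Se@:2](C)=[O:8]>>C[Se:2][OH:8].C[Si](C)(C)C[CH:6]=[CH2:4]`

`CC(=O)N[CH2:6][CH2:4][Se@@:2](C)=[O:8]>>CC(=O)N[CH:6]=[CH2:4].C[Se:2][OH:8]`

Taken from left to right as drawn, the one reaction is a selenoxide syn elimination and so is the other.

The single change: C6 carries a (trimethylsilyl)methyl group in the (trimethylsilyl)methyl member and an acetamido group in the acetamido member. Each left-hand side is one molecule, a selenoxide: Se2 holds a methyl group, O8 and C4, and C4 is bonded to C6, which holds H6. Each right-hand side is two molecules: an alkene with C6 and C4 as its double-bonded carbons, and a small molecule in which O8 carries the former H6. Bond changes, the same for both members: H6-O8 forms, C6-C4 rises to a double bond, H6-C6 breaks, and C4-Se2 breaks. The selenium-oxygen bond is drawn double on the left and single on the right. The varied group stands directly on C6 on both sides, an atom whose bonds change; on the right, C6 is one end of the new double bond. In the acetamido member, nitrogen is the atom bonded to C6. In the (trimethylsilyl)methyl member, a methylene carbon is bonded to C6, and silicon is attached to that methylene.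

The reaction energies compared are electronic ones, from the single level B3LYP-D3(BJ)/def2-SVP; right-hand side less left-hand side, taken between the separate, relaxed molecules of the two sides: that is either member's reaction energy; reactants and products keep their gas-phase structures, and the solvent model is applied to these in a single-point calculation; which member has the lower, that is the more negative, reaction energy is said only for differences above 1.0 kcal/mol.

The reaction energies in the gas phase are 2.5 kcal/mol (the (trimethylsilyl)methyl member) and 0.1 kcal/mol (the acetamido member), so that the acetamido member lies 2.4 kcal/mol lower.

In a conductor-like polarizable continuum model of toluene, 2.8 kcal/mol is computed as the reaction energy of the (trimethylsilyl)methyl member, 0.1 kcal/mol as that of the acetamido member: the acetamido member is lower in reaction energy by 2.7 kcal/mol.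

On paper, the acetamido member's reaction forwards and the (trimethylsilyl)methyl member's backwards add up to an exchange, whose energy is the acetamido member's reaction energy less the (trimethylsilyl)methyl member's.

The step from the gas phase to the conductor-like model of toluene changes the reaction energy of the (trimethylsilyl)methyl member by +0.3 kcal/mol and that of the acetamido member by 0.0 kcal/mol; the difference was -2.4 kcal/mol and becomes -2.7 kcal/mol: a change of 0.3 kcal/mol.

The count for this class covers 56 pairs built from 61 reactions: a pair's difference changes by a median of 0.5 kcal/mol, against 0.4 kcal/mol for a reaction energy alone, both as sizes; in eight pairs out of ten the change is 0.9 kcal/mol or less; ranking is possible in the gas phase for 41 pairs: in the conductor-like model of toluene the ranking comes out the same in 39, opposite in none, too close to call in 2; that count includes this pair.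

For a pair of the class that was not counted, take the difference in the conductor-like model of toluene to be its value in the gas phase: within 0.9 kcal/mol of that value eight times out of ten; the ranking is kept in 39 of 41 ranked pairs; in this class one reaction energy alone shifts no more than a difference changes: 0.4 kcal/mol against 0.5 kcal/mol in the median; the counts compare one setting with the other and give no verdict on the continuum model.

Held against that rule, this pair's difference changes by 0.3 kcal/mol, within the rule's 0.9 kcal/mol; in the gas phase as in the conductor-like model of toluene, the lower reaction energy belongs to the acetamido member.

How often such an estimate holds was counted on some computed cases of the class; for further cases it may hold less often.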